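A methoxy group sits on one reacting carbon and an aryl ring on the next in this step, drawn as `C[O:9][C:4][CH2:1]c1cccc(C(F)(F)F)c1>>C[O:9]/[CH:4]=[CH:1]\c1cccc(C(F)(F)F)c1`. As drawn, from left to right, this step is a 1,2-shift of hydrogen in a singlet carbene. The left-hand molecule, `C[O:9][C:4][CH2:1]c1cccc(C(F)(F)F)c1`, is a carbene: C4 is the carbene carbon, it carries no hydrogen, and its methoxy group is attached through O9. C1, the carbon next door, is a benzylic methylene carbon with two hydrogens, one of them named H1. The aryl ring on C1 is a phenyl ring with a trifluoromethyl group meta to the point of attachment. The right-hand molecule, `C[O:9]/[CH:4]=[CH:1]\c1cccc(C(F)(F)F)c1`, is an enol ether made up of the same atoms as the carbene. Neither side carries a formal charge. Reading across the arrow, H1-C4 is the new bond on the product side, and H1-C1 is gone. C1-C4 is drawn single on the left and rises to a double bond on the right. Each of these two carbons carries one hydrogen in the product. The drawing puts the methoxy group and the aryl ring on the same side of that double bond. A reaction energy here is the product side's energy less the reactant side's, taken between the reactant and the product, each at its lowest located minimum; in this class one molecule becomes another; geometries, harmonic frequencies and energies are all computed at B3LYP-D3(BJ)/def2-SVP in the gas phase; free energies are for ideal gases at 298.15 K, each species at 1 atm. This step's reaction energy is -55.4 kcal/mol in electronic energy and -54.8 kcal/mol in free energy: a correction of +0.6 kcal/mol. The correction splits into +1.1 kcal/mol from zero-point energy and thermal enthalpy and -0.5 kcal/mol from the entropy term. Taking every class together, over 14,077 computed steps in which one molecule becomes another, none larger than 26 non-hydrogen atoms, around a median of 0.0 kcal/mol, four in five of the corrections lie from -1.7 kcal/mol to +2.8 kcal/mol; for any such step of a class not counted here the electronic reaction energy stands as the estimate; margin 2.8 kcal/mol. For the 117 steps counted in this class alone the correction has a median of +1.7 kcal/mol and spans +0.3 kcal/mol to +2.8 kcal/mol in four cases of five; the step told here stands inside that range. With the class known, add 1.7 kcal/mol to a further step's electronic reaction energy to get the one in free energy, with a margin of 1.4 kcal/mol, as far as that range reaches from the median; a margin here is on the correction alone, not on the reaction energy's own accuracy. On this step the coarser rule adds nothing: -55.4 kcal/mol against -54.8 kcal/mol computed, 0.6 kcal/mol apart, inside the coarser rule's margin of 2.8 kcal/mol. With the class's median instead, -55.4 kcal/mol plus 1.7 kcal/mol makes -53.7 kcal/mol, 1.1 kcal/mol away from the computed -54.8 kcal/mol, inside the class's margin of 1.4 kcal/mol; on this step the rule by the count of molecules is the closer of the two.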